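Which bonds have to be made and broken in `COC(=O)[C:1]1=[C:2](c2cc(F)cc(F)c2)[C@@H:8]2O[C@H:5]1[CH:3]=[CH:4]2>>COC(=O)[c:1]1[c:2](-c2cc(F)cc(F)c2)[cH:8]o[cH:5]1.[CH:4]#[CH:3]`, and what is the barrier of that step?

The step drawn here, read from left to right, is a retro-Diels-Alder loss of an alkyne from a 7-oxanorbornadiene to a furan.

Two bonds have to be broken: C8-C4 and C5-C3. No bond has to be made between atoms that stood apart; every other change is a change of order between atoms already bonded to each other.

Take the reactant atom by atom to see where those two bonds lie. Two ring carbons, C5 and C8, each carry one hydrogen and are each bonded to the same oxygen atom. Three bridges join them: that oxygen, the pair C1 and C2, and the pair C3 and C4. Each pair is joined by a double bond. C1 is bonded to C5, and C2 to C8; on the other side, C3 is bonded to C5, and C4 to C8. The six carbons form a six-membered ring, and the oxygen spans it, closing two five-membered rings that share that oxygen. C3 and C4 each carry one hydrogen. C1 carries a methyl ester group through the ester's carbonyl carbon. C2 carries a phenyl ring with a fluorine atom at each of its two meta positions. Neither substituent has a bond that changes in this step, and the oxygen keeps its bonds to C5 and C8.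

Now the changes. C8-C4 breaks and C5-C3 breaks. C3-C4 rises to a triple bond, and this pair departs as acetylene, each carbon still bearing its hydrogen. C8-C2 rises to a double bond, C1-C5 rises to a double bond, and C2-C1 drops to a single bond. The new ring is the furan, made of the oxygen, C5, C1, C2 and C8. Its ester group and its fluorinated phenyl ring stand on neighbouring carbons, C1 and C2, and the two carbons next to the oxygen, C5 and C8, each bear a hydrogen.

In this class one molecule passes through the saddle point; level, geometries and harmonic frequencies: B3LYP-D3(BJ)/def2-SVP; an ideal gas, 298.15 K, 1 atm; barriers count from the reactant at its lowest located minimum. From electronic to Gibbs free energy a barrier adds three changes: zero-point energy, thermal enthalpy, and entropy times minus the temperature. A correction of -4.1 kcal/mol leads from 38.7 kcal/mol in electronic energy to 34.6 kcal/mol in free energy. By itself the entropy term is -1.3 kcal/mol: on one molecule's way to the saddle point, translation and nearly all rotation stay as they were. 196 reactions counted for the class: a median correction of -3.8 kcal/mol, four in five between -4.4 kcal/mol and -3.0 kcal/mol; here it lies inside that range. What to try on a further reaction of the class: take off 3.8 kcal/mol, allow a margin of 0.8 kcal/mol; at least four cases in five stayed inside that. For this reaction the median correction gives 34.9 kcal/mol, the computed barrier 34.6 kcal/mol: a gap of 0.3 kcal/mol, inside the margin.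

How often such an estimate holds was counted on some computed cases of the class; for further cases it may hold less often.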